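Two bonds break in `O=[C:8]1[O:11][C@H:10]2[CH:6]=[CH:1][C@:3]1(Cl)[CH:4]=[C:7]2C1CC1>>O=[C:8]=[O:11].Cl[c:3]1[cH:1][cH:6][cH:10][c:7](C2CC2)[cH:4]1`: C3-C8 and C10-O11. As drawn, from left to right, this step is a retro-Diels-Alder loss of carbon dioxide from the bicyclic adduct of a 2-pyrone and an alkyne. No two atoms that stand apart in the reactant end up joined.

Read the reactant from its bridgeheads. C3 carries the chlorine and C10 a hydrogen, and three bridges of two atoms each join them: C8 with O11, C1 with C6, and C4 with C7. C8 is a carbonyl carbon, bound to C3 and to O11, and O11 goes on to C10. C1-C6 and C4-C7 are drawn as double bonds, C1, C4 and C6 each carry one hydrogen, and C7, next to C10, carries the cyclopropyl group. Each pair of bridges closes a ring of six atoms.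

On the other side of the arrow, C3, C1, C6, C10, C7 and C4 stand in one benzene ring. The chlorine stays on C3 and the cyclopropyl group on C7, with C4 between them, so the two groups are meta to each other. C8 leaves with O11 and its carbonyl oxygen as carbon dioxide, and O11-C8 rises to a double bond.

C3-C8 and C10-O11 are both single bonds in the drawn reactant, and each links the bridge of C8 and O11 to a bridgehead. The path is told through these two bonds. What follows is electronic energy at B3LYP-D3(BJ)/def2-SVP in the gas phase wherever nothing else is named, with each barrier counted from the minimum at the reactant end of the path. Bond orders are Wiberg bond orders in the IAO basis. The path runs in one stage. At the atoms C3, C8, C10 and O11, 3% into the stretch of the path in which the bonds change, the electronic energy at B3LYP-D3(BJ)/def2-SVP in the gas phase stands at 4.2 kcal/mol above the minimum at the reactant end of the path; C3-C8 is 1.61 Å long (bond order 0.83), C10-O11 is 1.59 Å long (0.81).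

Where does the transition state lie? The transition state comes at 35% of the stretch of the path in which the bonds change.

What do C3-C8 and C10-O11 look like at that place? 35% into the stretch of the path in which the bonds change, the electronic energy at B3LYP-D3(BJ)/def2-SVP in the gas phase stands at 14.8 kcal/mol above the minimum at the reactant end of the path; C3-C8 is 1.82 Å long (bond order 0.58), C10-O11 is 1.88 Å long (0.48).

How high is the climb to that saddle point? The calculation finds a barrier of 14.8 kcal/mol in electronic energy above the minimum at the reactant end of the path at B3LYP-D3(BJ)/def2-SVP in the gas phase. Beside it stands a barrier of 19.6 kcal/mol in electronic energy above the minimum at the reactant end of the path at ωB97M-V/def2-TZVP//B3LYP-D3(BJ)/def2-SVP in the gas phase.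

How far along does that saddle point stand by its bond changes? Judged by how far the bond changes have come at the transition state, 40% on average (under 40% early, over 60% late), the transition state is central; the per cent of the stretch says where it lies on the way, which is another measure.

What has become of C3-C8 and C10-O11 beyond the saddle point? 97% into the stretch of the path in which the bonds change, the electronic energy at B3LYP-D3(BJ)/def2-SVP in the gas phase stands at 24.9 kcal/mol below the minimum at the reactant end of the path; C3-C8 is 2.40 Å long (bond order 0.07), C10-O11 is 2.30 Å long (0.03).

The point at 97% of that stretch is not the path's end: its energy stands 31.1 kcal/mol above the minimum at the product end of the path. The step as a whole has a reaction energy in electronic energy between the minima at the two ends of the path at B3LYP-D3(BJ)/def2-SVP in the gas phase that comes to -56.0 kcal/mol.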